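The forecaster's first thought on seeing `Brc1ccc([C:3]2=[CH:10][CH2:7][CH:6]=[CH:4][CH2:5]2)cc1` was that H7 and H5 should leave the ring together in one concerted move. The diene ring of this molecule has six carbon atoms. Going round it, the atoms are C3, C10, C7, C6, C4 and C5. C3 carries the bromophenyl group and a double bond to C10, and C6 and C4 share the second double bond. C7 bears H7, C5 bears H5, and these two carbons stand opposite each other in the ring. On the product side stand `Brc1ccc(-[c:3]2[cH:10][cH:7][cH:6][cH:4][cH:5]2)cc1`, with its new benzene ring, and `[H][H]`. H7-C7 and C5-H5 break, and H7-H5 forms. As drawn, from left to right, this step is a loss of dihydrogen from a cyclohexa-1,4-diene to an arene.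

The forecaster reasoned that the bromophenyl group on C3 should have only a small effect. It thought the bromine on the remote ring too far away to matter. Since two carbon-hydrogen bonds would have to stretch before the new bond and the new ring could pay back, the forecaster expected a barrier close to that of the parent diene. Conjugation with the aryl group might bring it a little under the parent value. The forecaster assumed that the aryl group would break the symmetry only weakly, so H7-C7 and C5-H5 should stretch to one and the same length. The forecaster pictured bond breaking and bond making as both partly complete at the saddle point, and it concluded that the transition state should be central.

Energies come next. The level is ωB97M-V/def2-TZVP//B3LYP-D3(BJ)/def2-SVP in the gas phase and the energies are given in electronic energy, unless something else is named; a barrier is counted from the reactant at its lowest located minimum. For the overall step the calculation has a reaction energy of 0.6 kcal/mol in electronic energy between the separate, relaxed molecules of the two sides at ωB97M-V/def2-TZVP//B3LYP-D3(BJ)/def2-SVP in the gas phase. The climb to the saddle point comes out as a barrier of 49.3 kcal/mol in electronic energy above the reactant at its lowest located minimum at ωB97M-V/def2-TZVP//B3LYP-D3(BJ)/def2-SVP in the gas phase. The blind forecast of 44.0 kcal/mol for the barrier in electronic energy above the reactant at its lowest located minimum at ωB97M-V/def2-TZVP//B3LYP-D3(BJ)/def2-SVP in the gas phase lies 5.3 kcal/mol under the calculated value. The path has a single stage.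

The geometry of the saddle point is the next question. On the C7 side the path starts with H7-C7 at 1.11 Å at the reactant end of the path, and the optimised saddle point has H7-C7 at 1.51 Å at the transition state. The forecast of 1.48 Å for H7-C7 is 0.03 Å shorter than the calculated value and counts as a hit. The C5 side runs from C5-H5 at 1.11 Å at the reactant end of the path to C5-H5 at 1.50 Å at the transition state. The forecast of 1.48 Å for C5-H5 is 0.02 Å shorter than the calculated value and counts as a hit. The two departing hydrogens stand at H7-H5 at 1.03 Å, and the path ends with H7-H5 at 0.76 Å at the product end of the path.

Charges are IAO charges and bond orders are Wiberg bond orders in the IAO basis, at B3LYP-D3(BJ)/def2-SVP. The saddle point carries an H7-C7 bond order of 0.45 at the transition state, a C5-H5 bond order of 0.46 and an H7-H5 bond order of 0.42. Around the ring, the computed structure shows a C7-C10 bond order of 1.20, a C7-C6 bond order of 1.19 and a C3-C5 bond order of 1.15. Next to them comes a C5-C4 bond order of 1.20. The ring bonds drawn double stand at a C10-C3 bond order of 1.63 and a C4-C6 bond order of 1.70. H7-C7 has covered 51% of the way to its product bond order, and C5-H5 has covered 50% of the way to its product bond order. H7-H5 has covered 42% of the way to its product bond order. On average the three forming and breaking bonds stand at 48% of their change in bond order. Along the path H7-C7 and C5-H5 change together, and at the transition state, H7-C7 and C5-H5 are about equally far along. The step as a whole has a synchronicity of 0.94 at the transition state. The blind forecast that the transition state would be central holds: the saddle point is central.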